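`C[C:10]#[N+:2][C-:9](c1ccco1)[CH:4]=[C:7](C)[CH3:1]>>C/[CH:10]=[N:2]/[C:9](c1ccco1)=[CH:4]\[C:7](C)=[CH2:1]`

`C[C:10]#[N+:2][C-:9](C#N)[CH:4]=[C:7](C)[CH3:1]>>C/[CH:10]=[N:2]/[C:9](C#N)=[CH:4]\[C:7](C)=[CH2:1]`

The two reactions shown share their class: either one, taken from left to right as drawn, is a [1,6] shift of hydrogen from a methyl group, cis to the dipole on the far carbon of the vinyl group, to the nitrile carbon of a C-vinyl nitrile ylide, giving a 2-azatriene.

The 2-furyl member and the cyano member share one labelled chain, C10, N2, C9, C4, C7, C1, in which C10 and C7 each carry a methyl group and C1 is the carbon of a further methyl group, holding H1. On the left-hand side of each reaction stands the ylide: C10 is triply bonded to N2, N2 bears a positive formal charge, C9 bears a negative one, and C4 is doubly bonded to C7. On the right-hand side stands a neutral azatriene, with double bonds between C10 and N2, between C9 and C4, and between C7 and C1. The C10-H1 bond forms and the C1-H1 bond breaks. C4-C9 rises to a double bond, C1-C7 rises to a double bond, and C7-C4 drops to a single bond. One group differs: a furan ring, joined through the ring carbon next to its oxygen, in the 2-furyl member, and a cyano group, joined through its carbon, in the cyano member. On both sides this group sits on C9, an end of C4-C9 and thus on an atom whose bonds change. C10 and C1, the two carbons that hold H1, lie two and three bonds from C9.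

Two reaction energies within 1.0 kcal/mol of each other are too close to call; otherwise the more negative one is named as the lower; only the medium changes; the reaction energies stay electronic and at B3LYP-D3(BJ)/def2-SVP; reactants and products keep their gas-phase structures, and the solvent model is applied to these in a single-point calculation; one definition serves both members: right-hand side less left-hand side, taken between the reactant and the product, each at its lowest located minimum. In the gas phase, -20.5 kcal/mol is computed as the reaction energy of the 2-furyl member, -22.9 kcal/mol as that of the cyano member; the difference comes to 2.4 kcal/mol, and the lower value belongs to the cyano member. Taken in a conductor-like polarizable continuum model of acetonitrile, the reaction energy is -20.8 kcal/mol in the 2-furyl member's case and -21.7 kcal/mol in the cyano member's; with a difference of 0.9 kcal/mol no lower member is named. Run the cyano member's reaction forwards and the 2-furyl member's backwards, on paper: the energy of that exchange is the cyano member's reaction energy less the 2-furyl member's. The 2-furyl member's reaction energy shifts by -0.3 kcal/mol between the gas phase and the conductor-like model of acetonitrile; the cyano member's shifts by +1.2 kcal/mol; the difference was -2.4 kcal/mol and becomes -0.9 kcal/mol: a change of 1.5 kcal/mol. For this class the count runs over 123 pairs, which draw on 113 reactions: the median shift of a reaction energy is 0.3 kcal/mol in size, the median change of a difference 0.3 kcal/mol; eight in ten differences change by 0.7 kcal/mol or less; of 88 pairs with a lower member in the gas phase, that member is still the lower in the conductor-like model of acetonitrile in 78, the other one in none, and the call is too close in 10; the pairs counted for the class include this pair. For one more pair from the class, the difference in the conductor-like model of acetonitrile can be put equal to the one in the gas phase, a rule that is off by 0.7 kcal/mol or less eight times out of ten; in 78 of the 88 ranked pairs the lower member stays the same; for a single reaction energy the median shift, 0.3 kcal/mol, is not above the 0.3 kcal/mol by which a difference changes; whether the continuum model is right in itself, these counts do not say. The rule, applied to this pair, misses by 1.5 kcal/mol, outside the 0.7 kcal/mol allowed; the ranking that can be given in the gas phase, with the cyano member lower, is too close to call in the conductor-like model of acetonitrile.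

How often such an estimate holds was counted on some computed cases of the class; for further cases it may hold less often.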